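`C[N@@+:5](c1cccc(F)c1)([CH2:6][C:1]#[CH:7])[O-:3]`

Bonds to keep track of here: C7-O3 and C6-N5, in `C[N@@+:5](c1cccc(F)c1)([CH2:6][C:1]#[CH:7])[O-:3]>>C[N:5](c1cccc(F)c1)[O:3][CH:7]=[C:1]=[CH2:6]`. As drawn, from left to right, this step is a [2,3] shift of propargylamine N-oxides to O-allenyl hydroxylamines. The reactant, `[CH:7]#[C:1][CH2:6][N@+:5](C)([O-:3])c1cccc(F)c1`, is a single molecule, neutral overall, with separated formal charges: plus on N5, minus on O3. N5 holds four different groups (a methyl group, a fluorophenyl ring with its fluorine meta to the nitrogen, O3 and the methylene carbon C6), and the drawing marks it as a stereocentre. From C6 the propargyl chain runs through C1 to C7, a terminal carbon with one hydrogen. The product, `[CH2:6]=[C:1]=[CH:7][O:3][N:5](C)c1cccc(F)c1`, is again a single neutral molecule, made of the same atoms, now with no formal charges. C7-O3 forms, which puts the oxygen on the other end of the chain. C6-N5 breaks, and N5 is left with three neighbours and no stereo mark in the drawing. C7-C1, a triple bond on the left, is a double bond on the right. C1-C6 rises to a double bond. C1 now carries two double bonds, and C6, C1 and C7 make up an allene, with C6 as its methylene end and C7 bearing O3 and one hydrogen. Energies, geometries and harmonic frequencies alike come from B3LYP-D3(BJ)/def2-SVP, gas phase; the class is one in which one molecule becomes another; a reaction energy here is the product side's energy less the reactant side's, taken between the reactant and the product, each at its lowest located minimum; 298.15 K, every species an ideal gas at 1 atm; the entropy term means minus the temperature times the entropy of the product side less that of the reactant side, so lost entropy shows as a plus. This step's reaction energy is -26.3 kcal/mol in electronic energy and -28.1 kcal/mol in free energy: a correction of -1.8 kcal/mol. The entropy term alone comes to -1.6 kcal/mol: as many molecules leave as entered, and what changes is mostly vibration; beside the entropy term stands -0.2 kcal/mol of zero-point energy and thermal enthalpy. Whatever the class, over 17,607 computed steps in which one molecule becomes another, the largest with 26 non-hydrogen atoms, the corrections have +0.1 kcal/mol as their median, and four in five of them lie from -1.6 kcal/mol to +3.1 kcal/mol; so the rule by the count of molecules reads, for a step of no known class: its electronic reaction energy unchanged, with 3.0 kcal/mol as the margin. Narrowed to this class (36 counted steps) the median correction is -1.8 kcal/mol and four in five fall between -2.7 kcal/mol and -1.6 kcal/mol; this step's own correction lies inside that range. With the class known, take 1.8 kcal/mol off a further step's electronic reaction energy to get the one in free energy, with a margin of 0.9 kcal/mol, that range's farthest reach from its median, which covers at least four in five of the counted steps; neither margin says how accurate a reaction energy is at this level: each measures the spread of the correction. Worked on this step, the rule by the count of molecules keeps -26.3 kcal/mol; the calculation has -28.1 kcal/mol; the two lie 1.8 kcal/mol apart, inside the count's margin of 3.0 kcal/mol. The class's rule on this step: -26.3 kcal/mol less 1.8 kcal/mol gives -28.1 kcal/mol, which is the computed value to the tenth; on this step the class's rule is the closer of the two. B3LYP-D3(BJ)/def2-SVP puts this step's electronic reaction energy too low: on the same geometries ωB97M-V/def2-TZVP gives -19.1 kcal/mol.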